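`CC[N+:3](=[CH2:8])[O-:2].Clc1cccc([C:1]#[CH:5])c1>>CC[N:3]1[CH2:8][C:1](c2cccc(Cl)c2)=[CH:5][O:2]1`

`CC[N+:3](=[CH2:8])[O-:2].FC(F)[C:1]#[CH:5]>>CC[N:3]1[CH2:8][C:1](C(F)F)=[CH:5][O:2]1`

The two reactions shown share their class: either one, taken from left to right as drawn, is a 1,3-dipolar cycloaddition of a nitrone to an alkyne.

Both members start from the same nitrone and close the same kind of ring. On the left-hand side of each stand two molecules. In the nitrone, N3 carries an ethyl group, a double bond to the methylene carbon C8 and a single bond to O2, with a formal positive charge on N3 and a formal negative charge on O2. Its partner is a terminal alkyne with the triple bond C1-C5, a hydrogen on C5 and the varied group on C1. The right-hand side of each is one molecule, a five-membered ring of N3, C8, C1, C5 and O2, free of formal charges. Two bonds are new there: C8-C1 and O2-C5. C8-N3 drops to a single bond, and C1-C5 drops to a double bond. The group that differs is the substituent on C1. In the 3-chlorophenyl member it is a benzene ring bearing chlorine at the meta position; in the difluoromethyl member it is a carbon bearing two fluorine atoms and one hydrogen. On both sides of each reaction this group is bonded directly to C1, an atom whose bonds change.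

Which member has the lower, that is the more negative, reaction energy is said only for differences above 1.0 kcal/mol; one definition serves both members: right-hand side less left-hand side, taken between the separate, relaxed molecules of the two sides; the structures of reactants and products were optimised once, at B3LYP-D3(BJ)/def2-SVP, and both levels use them; the reaction energies compared are electronic ones, for the gas phase.

The 3-chlorophenyl member's reaction energy at B3LYP-D3(BJ)/def2-SVP amounts to -50.6 kcal/mol, the difluoromethyl member's to -56.0 kcal/mol; the difference comes to 5.4 kcal/mol, and the lower value belongs to the difluoromethyl member.

At B3LYP-D3(BJ)/def2-TZVP the 3-chlorophenyl member shows a reaction energy of -43.0 kcal/mol, the difluoromethyl member one of -48.4 kcal/mol: the difluoromethyl member is lower in reaction energy by 5.4 kcal/mol.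

The difference, the difluoromethyl member's reaction energy less the 3-chlorophenyl member's, is what a formal exchange would cost or give: the difluoromethyl member's reaction forwards together with the 3-chlorophenyl member's backwards.

The step from B3LYP-D3(BJ)/def2-SVP to B3LYP-D3(BJ)/def2-TZVP changes the reaction energy of the 3-chlorophenyl member by +7.6 kcal/mol and that of the difluoromethyl member by +7.6 kcal/mol; the difference is -5.4 kcal/mol both times: unchanged to the tenth.

From 307 reactions of this class 301 pairs were formed and counted: a reaction energy shifts by 7.6 kcal/mol in the median, a difference by 0.6 kcal/mol (sizes only); eight in ten differences change by 1.0 kcal/mol at most; for the 193 pairs that can be ranked at B3LYP-D3(BJ)/def2-SVP, the ranking at B3LYP-D3(BJ)/def2-TZVP is the same in 177, reversed in none and too close to call in 16; that count includes this pair.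

In the case of one more pair from this class, no correction is applied: the difference at B3LYP-D3(BJ)/def2-SVP is taken over at B3LYP-D3(BJ)/def2-TZVP, and eight times out of ten that misses by 1.0 kcal/mol or less; in 177 of the 193 ranked pairs the lower member stays the same; single reaction energies are shifted at least twice as much, 7.6 kcal/mol against 0.6 kcal/mol in the median; the 1.0 kcal/mol reflects how the differences scatter, not how accurate either level is.

The rule holds exactly here: the difference is the same to the tenth at both settings; and the difluoromethyl member keeps the lower reaction energy from B3LYP-D3(BJ)/def2-SVP to B3LYP-D3(BJ)/def2-TZVP.

How often such an estimate holds was counted on some computed cases of the class; for further cases it may hold less often.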